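What can be read off the drawing before any number is asked for? The reactant `C/[N:1]=[C:4](O)/[C:2](C)=[CH:5]\N` is a chain of four reacting atoms, N1, C4, C2 and C5. N1 carries a methyl group, C4 a hydroxyl group, C2 a methyl group, and C5 an amino group and a hydrogen. The product `C[N:1]1[C:4](O)=[C:2](C)[C@@H:5]1N` holds the same four atoms in a ring of four. One new bond is needed for that: C5-N1 forms. Along with it, C4-N1 drops to a single bond, C2-C5 drops to a single bond, and C4-C2 rises to a double bond. Nothing breaks.

What would one make of this from the structures alone? The forecaster reasoned that a step with one bond forming and none breaking should run as a single motion through one transition state. It reasoned that the amino and hydroxyl groups should stabilize the open conjugated chain, and that ring closure would cost this conjugation. The product was therefore expected to lie above the reactant, and the transition state was expected to look like the closed ring. The forecaster thought that closures of this kind carry a high barrier, and that the two donor groups could ease it only slightly.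

A sceptic wants conventions fixed before trusting any figure. On the energies: what follows is electronic energy at B3LYP-D3(BJ)/def2-SVP in the gas phase wherever nothing else is named, with each barrier counted from the minimum at the reactant end of the path. On the bonds: bond orders are Wiberg bond orders in the IAO basis.

The quantity to watch along the path is the distance between the two ends of the chain. How close have C5 and N1 come on the way up, and what has that cost? The calculation gives a point on the climb: 25% into the stretch of the path in which the bonds change, the electronic energy at B3LYP-D3(BJ)/def2-SVP in the gas phase stands at 50.2 kcal/mol above the minimum at the reactant end of the path; C5-N1 is 2.31 Å long (bond order 0.24).

Where does the top lie? According to the calculation, the transition state lies at 39% of the stretch of the path in which the bonds change. On the position: the blind forecast that the transition state would be late does not hold: judged by how far the bond changes have come, the transition state is early.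

How high is that top? The calculation gives a barrier in electronic energy above the minimum at the reactant end of the path at B3LYP-D3(BJ)/def2-SVP in the gas phase that comes to 51.6 kcal/mol. Does the figure depend on the functional and basis set? A second energy on the same geometry gives a barrier in electronic energy above the minimum at the reactant end of the path at ωB97M-V/def2-TZVP//B3LYP-D3(BJ)/def2-SVP in the gas phase that comes to 51.8 kcal/mol. On the height: the blind forecast of 40.0 kcal/mol for the barrier in electronic energy above the minimum at the reactant end of the path at B3LYP-D3(BJ)/def2-SVP in the gas phase was 11.6 kcal/mol too low.

Beyond the top the same two atoms remain the thing to look at. How much of a bond is there between them on the product side, and where does the energy stand? The calculation gives a point there: 77% into the stretch of the path in which the bonds change, the electronic energy at B3LYP-D3(BJ)/def2-SVP in the gas phase stands at 43.8 kcal/mol above the minimum at the reactant end of the path; C5-N1 is 1.82 Å long (bond order 0.67).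

One question is left: does the path pause anywhere between its two ends? On the shape of the path: the blind forecast that the path would run in one stage holds: the path has a single stage.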